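The bonds to be made and broken are read from the reaction as drawn: `Cl[C:3]#[N+:6][O-:2].c1coc([CH:4]=[O:9])n1>>Cl[C:3]1=[N:6][O:2][C@H:4](c2ncco2)[O:9]1`. The step drawn here, read from left to right, is a 1,3-dipolar cycloaddition of a nitrile oxide to a carbonyl group. Two new bonds stand on the product side, C3-O9 and O2-C4, and the drawing shows no connection between atoms broken outright. One reactant, `[O-:2][N+:6]#[C:3]Cl`, is the nitrile oxide: C3 bears a chlorine atom and is drawn with a triple bond to N6, and N6 bears the terminal oxygen O2. N6 has a formal positive charge and O2 a formal negative charge. The other reactant, `[O:9]=[CH:4]c1ncco1`, is an aldehyde: its formyl carbon C4 bears a hydrogen atom and a double bond to O9, and it is attached to an oxazole ring at the ring carbon between the ring oxygen and the ring nitrogen. The product, `Cl[C:3]1=[N:6][O:2][C@H:4](c2ncco2)[O:9]1`, contains a five-membered ring of C3, N6, O2, C4 and O9. In it, C3-O9 joins the nitrile oxide carbon to the carbonyl oxygen, and O2-C4 joins the terminal oxygen to the formyl carbon. O9-C4 drops to a single bond, and C3-N6 is drawn as a double bond. The product carries formal charges on none of its atoms. C4 is a stereocentre in the product, drawn as one enantiomer, with the oxazole ring and the hydrogen atom beside O2 and O9. Throughout this class two molecules become one; energies, geometries and harmonic frequencies alike come from B3LYP-D3(BJ)/def2-SVP, gas phase; the two reaction energies told here are taken between the separate, relaxed molecules of the two sides, as the product side's energy less the reactant side's; each species counts as an ideal gas at 1 atm, 298.15 K; what is called the entropy term is minus the temperature times the change of entropy: plus where entropy is lost, minus where it is gained. In electronic energy the reaction energy is -36.2 kcal/mol, in free energy -18.8 kcal/mol: this step's correction comes to +17.4 kcal/mol. Two molecules end as one, so free motion has turned into vibration: the entropy term alone comes to +15.4 kcal/mol; the remaining +2.0 kcal/mol of the correction comes from zero-point energy and thermal enthalpy. Class aside, over 30,148 computed steps in which two molecules become one, none larger than 28 non-hydrogen atoms, the middle one of the corrections is +18.1 kcal/mol; four in five stay between +16.0 kcal/mol and +19.8 kcal/mol; for a similar step of a class not counted here the rule by the count of molecules says: add 18.1 kcal/mol to its electronic reaction energy; margin 2.1 kcal/mol. That count is mostly of cycloadditions, though, and a whole class of any kind can lie outside its margin, often at about 15 kcal/mol. Narrowed to this class (75 counted steps) the median correction is +17.4 kcal/mol and four in five fall between +16.2 kcal/mol and +18.4 kcal/mol; the step told here stands inside that range. The class's rule gives a further step's reaction energy in free energy as its electronic reaction energy plus 17.4 kcal/mol, and its margin is 1.2 kcal/mol, and at least four in five of the counted corrections lie that near the median; the two margins come from how far the corrections scatter; the error of the level itself is in neither. Here the rule by the count of molecules yields -18.1 kcal/mol and the calculation -18.8 kcal/mol: a gap of 0.7 kcal/mol, inside that rule's margin of 2.1 kcal/mol. With the class's median, -36.2 kcal/mol plus 17.4 kcal/mol, the estimate for this step, -18.8 kcal/mol, meets the computed value to the tenth; here the class's rule comes nearer. With the geometries unchanged, a better level, ωB97M-V/def2-TZVP, gives this step an electronic reaction energy of -45.7 kcal/mol.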